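I start with the bonds: in `[CH2:7]=[N+:2]=[N-:6].O=S(=O)(c1ccc(Cl)cc1)[C:9]#[N:8]>>O=S(=O)(c1ccc(Cl)cc1)[C:9]1=[N:8][N:6]=[N:2][CH2:7]1`, C7-C9 and N6-N8 have to form. No atom pair comes apart in the drawing. C7-N2 drops to a single bond. C9-N8 drops to a double bond. The product ring has five atoms: C7, C9, N8, N6 and N2. As drawn, from left to right, this step is a 1,3-dipolar cycloaddition of a diazo compound to a nitrile. Partner A is `[CH2:7]=[N+:2]=[N-:6]`, which bears N2, N6 and C7, and partner B is `[N:8]#[C:9]S(=O)(=O)c1ccc(Cl)cc1`, which bears N8 and C9.

Now the neighbours of the reacting atoms. C7 is a methylene end, with two hydrogens. N2 sits between C7 and N6, and N6 is the terminal nitrogen. C9 carries the sulfonyl group, and the sulfur carries a chlorophenyl ring. N8 is the bare end of the cyano group. I write down what is open. Do the two new bonds grow in step? If they do not, which one comes first? Which partner gives electrons? How high is the climb, and where does the step end?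

I go to the saddle point. The reacting atoms form a ring of five atoms there. The optimised structure has C7-C9 at 1.98 Å and N6-N8 at 2.59 Å at the transition state, with a single imaginary frequency of 405i cm-1. What moves in that mode? Of the stretching of the two forming bonds in the imaginary mode, C7-C9 makes up 91%. I want the end of the path beside this, and there I find C7-C9 measuring 1.49 Å at the product end of the path and N6-N8 measuring 1.48 Å.

Lengths alone do not give me progress, so I need a measure. By bond order is meant the Wiberg bond order in the IAO basis, by charge the IAO charge, at B3LYP-D3(BJ)/def2-SVP. In the calculation, the bond order of C7-C9 at the transition state, 0.42, is larger than that of N6-N8, 0.18. C7-C9 stands at 41% of its change in bond order at the transition state, and N6-N8 stands at 17% of its change in bond order. That settles my question on sequence: along the path N6-N8 lags behind C7-C9. I also note a synchronicity of 0.59 at the transition state. And the old multiple bonds? The same structure carries a bond order of 1.23 for C7-N2 at the transition state and a bond order of 2.54 for C9-N8.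

Where does this point lie between the two ends? The two forming bonds have made 29% of their change in bond order on average. This is an early transition state. Is there any intermediate on the way? The path runs in one stage.

Next, the electrons. Partner A has given up 0.30 e of charge at the transition state, and partner B has taken up 0.30 e of charge at the transition state. Where in partner B does it show up? N8 has a charge of -0.17 e on N8 at the reactant end of the path, then a charge of -0.30 e on N8 at the transition state.

Only now do I turn to energies. Barriers are counted from the separated molecules; unless something else is named they are given in electronic energy with zero-point energy, in the gas phase, at ωB97M-V/def2-TZVP//B3LYP-D3(BJ)/def2-SVP. For the climb, the calculation gives a 7.8 kcal/mol barrier in electronic energy with zero-point energy above the separated molecules at ωB97M-V/def2-TZVP//B3LYP-D3(BJ)/def2-SVP in the gas phase. Where does the step end? It ends with a -20.3 kcal/mol reaction energy in electronic energy with zero-point energy between the separate, relaxed molecules of the two sides at ωB97M-V/def2-TZVP//B3LYP-D3(BJ)/def2-SVP in the gas phase.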